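Note to self: one ring closure, read from the structures. The forecaster could see the structures, the bonds that change, the level and the medium, and it could see no number from the calculation. The reaction as drawn: `c1(-c2ccc(cc2)COC[C@@H]2CC=C(C(=O)O)C[N:6]2CCC[CH2:8][Br:9])ccccc1>>O(Cc1ccc(-c2ccccc2)cc1)C[C@@H]1CC=C(C[N+:6]21CCC[CH2:8]2)C(O)=O.[Br-:9]`. In kind, the step is a displacement of bromide by an amine of the same chain, which closes a ring.

The reactant is a tertiary amine in a six-membered ring. That ring carries a carboxylic acid on its double bond and an ether arm on a carbon next to the nitrogen, and the nitrogen also bears a four-carbon chain ending in bromine. Across the arrow, N6-C8 forms and C8-Br9 breaks. The drawn product has a positive formal charge on N6, and bromide stands apart as an anion.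

The forecaster reasoned that the lone pair of N6 would attack C8 from the back. It argued that two neutral ends would turn into an ion pair, with no surroundings to take up the growing charges. The forecaster concluded that the transition state would be late. It expected the short tether to bend the three reacting atoms somewhat off a straight line, at a small cost in energy. The forecaster judged N6 a fairly nucleophilic amine, C8 an open primary carbon and bromide a good leaving group. It thought that contacts of the departing bromide with the nearby ammonium centre would help to contain the barrier. For the geometry it expected a stretched C8-Br9 and a forming N6-C8 not much longer than the finished ammonium bond. The forecaster guessed one figure for the barrier and one for each of the two lengths.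

A neural network potential named OrbMol v2 yielded both energies and geometries. For what comes next, counting starts at the reactant-side minimum, in gas-phase electronic energy, if nothing else is said.

Height of the step: the calculation shows a barrier that comes to 21.8 kcal/mol. The blind guess of 23.0 kcal/mol for the barrier lies 1.2 kcal/mol over the calculated value. The step also has a reaction energy that comes to -3.6 kcal/mol between the path's two minima, with the products still together as an ion pair. The barrier rests on one starting conformer.

Now the bonds themselves. Here the bond orders are of Wiberg's kind, taken from GFN2-xTB. The saddle point has a bond order of 0.31 for N6-C8 at the saddle point and a bond order of 0.57 for C8-Br9. By these bond orders, the transition state lies earlier than the forecaster expected.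

On the breaking side, the reactant shows a C8-Br9 length of 1.96 Å at the reactant end. The computed saddle point has C8-Br9 of length 2.48 Å in the transition structure. The guess of 2.55 Å for C8-Br9 is 0.07 Å longer than the calculated value.

On the forming side, the product shows N6-C8 measuring 1.51 Å at the product end. The saddle point has N6-C8 measuring 2.06 Å in the transition state. That exceeds the length of the finished ammonium bond by more than the forecast's wording, "not much longer", suggested. The guess of 2.03 Å for N6-C8 is 0.03 Å shorter than the calculated value. The potential approximates ωB97M-V/def2-TZVPD.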